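`CS(=O)(=O)/[CH:6]=[CH:2]/[CH:1]=[CH2:3].N#C/[CH:7]=[CH:9]/C#N`

Notes to self on what "the barrier" means for this cycloaddition. The ring in which the bonds change runs C3, C1, C2, C6, C9, C7: six reacting atoms at the transition state. The diene `CS(=O)(=O)/[CH:6]=[CH:2]/[CH:1]=[CH2:3]` carries a methylsulfonyl group on C6, and the alkene `N#C/[CH:7]=[CH:9]/C#N` carries a cyano group on each of C7 and C9. C3-C7 forms and C6-C9 forms. C1-C2 rises to a double bond. C3-C1 drops to a single bond, C2-C6 drops to a single bond, and C7-C9 drops to a single bond. The product is `CS(=O)(=O)[C@H]1C=CC[C@@H](C#N)[C@@H]1C#N`, a cyclohexene.

How high is the saddle point, and how does the answer depend on which energy I quote? Convention before any number: barriers are counted from the separated molecules; unless something else is named they are given in electronic energy, in the gas phase, at ωB97M-V/def2-TZVP//B3LYP-D3(BJ)/def2-SVP.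

In that convention the calculation gives a barrier in electronic energy above the separated molecules at ωB97M-V/def2-TZVP//B3LYP-D3(BJ)/def2-SVP in the gas phase that comes to 17.6 kcal/mol.

Now the kinds of energy. With the vibrational ground level included, going from electronic energy to electronic energy with zero-point energy at B3LYP-D3(BJ)/def2-SVP in the gas phase raises the barrier, counted from the separated molecules, by 1.9 kcal/mol. The enthalpy of activation is the difference in heat content between the transition state and the starting molecules, thermal terms included. For this step, going from electronic energy to enthalpy at B3LYP-D3(BJ)/def2-SVP in the gas phase moves the barrier, counted from the separated molecules, by 1.0 kcal/mol, which counts as about the same. Next the free energy: going from electronic energy to free energy (harmonic, 1 atm) at B3LYP-D3(BJ)/def2-SVP in the gas phase raises the barrier, counted from the separated molecules, by 15.3 kcal/mol. What does the treatment of the low modes do? Here going from electronic energy to free energy (low modes after Grimme, 1 atm) at B3LYP-D3(BJ)/def2-SVP in the gas phase raises the barrier, counted from the separated molecules, by 15.9 kcal/mol. Then the standard state: the computed result is a barrier in free energy (harmonic, 1 M) above the separated molecules at ωB97M-V/def2-TZVP//B3LYP-D3(BJ)/def2-SVP in the gas phase that comes to 31.0 kcal/mol. With both changes made at once, I get a barrier in free energy (low modes after Grimme, 1 M) above the separated molecules at ωB97M-V/def2-TZVP//B3LYP-D3(BJ)/def2-SVP in the gas phase that comes to 31.6 kcal/mol.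

Now the level of theory, geometries kept as they are. Side by side, the barrier in electronic energy above the separated molecules in the gas phase, always with the saddle point and the minima on both sides as optimised at B3LYP-D3(BJ)/def2-SVP, comes to 9.4 kcal/mol at B3LYP-D3(BJ)/def2-SVP, 14.9 kcal/mol at B3LYP-D3(BJ)/def2-TZVP, 14.1 kcal/mol at M06-2X/6-311+G(d,p), 19.6 kcal/mol at ωB97X-D/def2-TZVP and 17.6 kcal/mol at ωB97M-V/def2-TZVP. As shifts against the geometry's own level: set against B3LYP-D3(BJ)/def2-SVP, B3LYP-D3(BJ)/def2-TZVP//B3LYP-D3(BJ)/def2-SVP raises the barrier, counted from the separated molecules, by 5.5 kcal/mol, both in electronic energy in the gas phase. Likewise, set against B3LYP-D3(BJ)/def2-SVP, M06-2X/6-311+G(d,p)//B3LYP-D3(BJ)/def2-SVP raises the barrier, counted from the separated molecules, by 4.7 kcal/mol, both in electronic energy in the gas phase. And set against B3LYP-D3(BJ)/def2-SVP, ωB97X-D/def2-TZVP//B3LYP-D3(BJ)/def2-SVP raises the barrier, counted from the separated molecules, by 10.2 kcal/mol, both in electronic energy in the gas phase.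

The medium comes at the end, four continuum models. For acetonitrile, going from the gas phase to a conductor-like polarizable continuum model of acetonitrile at B3LYP-D3(BJ)/def2-SVP, in electronic energy, raises the barrier, counted from the separated molecules, by 1.2 kcal/mol. With the other acetonitrile model, going from the gas phase to the SMD (solvation model based on density) continuum model of acetonitrile at B3LYP-D3(BJ)/def2-SVP, in electronic energy, moves the barrier, counted from the separated molecules, by 0.5 kcal/mol, which counts as about the same. For toluene, going from the gas phase to a conductor-like polarizable continuum model of toluene at B3LYP-D3(BJ)/def2-SVP, in electronic energy, moves the barrier, counted from the separated molecules, by 0.7 kcal/mol, which counts as about the same. Finally, going from the gas phase to the SMD (solvation model based on density) continuum model of toluene at B3LYP-D3(BJ)/def2-SVP, in electronic energy, raises the barrier, counted from the separated molecules, by 1.2 kcal/mol.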